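Problem. An unsaturated carboxylic acid and methanol are written as combining in a single step: `C=[CH:4][CH2:9][C:1](O)=[O:5].C[OH:8]>>C=[CH:4][C:1](O)([OH:5])[CH2:9][O:8]C`. How high is the barrier, and what kind of transition state is this? On the convention: energies are given in electronic energy at B3LYP-D3/TZVP in the gas phase, unless something else is named, and a barrier is counted from the separate reactants, each as the data set optimised it on its own. The energies are the RGD1 data set's own, at B3LYP-D3/TZVP; the set assigned the saddle point to this reaction with a trained classifier and reports no path followed from it at a DFT level; bond orders and charges are ours, at B3LYP-D3(BJ)/def2-SVP on the data set's geometries.

Solution. What has to be known at the start is which bonds change, and that can be read off the drawn structures. In the reactant acid, the methylene carbon C9 is bonded to the vinyl carbon C4 and to the carboxyl carbon C1. In the product, C9 keeps C1 and carries the methoxy oxygen O8, while C4 is bonded to C1. C9-C4 breaks and C1-C4 forms. C9-O8 forms as well. The methanol hydrogen H8 stands on the former carbonyl oxygen in the product: O8-H8 breaks and O5-H8 forms. C1-O5 drops to a single bond. The reacting atoms C1, C4, C9, O8, H8 and O5 make a ring of six at the saddle point.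

What would a solver with nothing but the structures say about the height? The forecaster reasoned that the carbon-carbon bond to be cleaved is an ordinary single bond with nothing that would invite cleavage. It thought that the hydrogen transfer would give only slight help, since the alcohol was thought to be a weak acid and the carbonyl oxygen a weak base. The forecaster judged that the vinyl group and the methoxy oxygen could offer only small stabilisation against the cost of breaking that bond and disrupting the carbonyl group. A very high barrier was therefore expected. For the geometry, the forecaster pictured C9 bridged between its old partner and its new one, and it expected both of these contacts to be strongly stretched.

How high, then? The calculation gives a barrier in electronic energy at B3LYP-D3/TZVP in the gas phase (above the separate reactants, each as the data set optimised it on its own) that comes to 74.2 kcal/mol. On the barrier: the blind forecast of 72.0 kcal/mol for the barrier in electronic energy at B3LYP-D3/TZVP in the gas phase (above the separate reactants, each as the data set optimised it on its own) came out 2.2 kcal/mol too low. What does the step yield in energy? The calculation gives a 10.4 kcal/mol reaction energy in electronic energy at B3LYP-D3/TZVP in the gas phase (between the molecules of the two sides, each as the data set optimised it on its own). For the back reaction it gives a 63.9 kcal/mol reverse barrier in electronic energy at B3LYP-D3/TZVP in the gas phase (above the product as the data set optimised it on its own).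

Where does C9 stand between its two partners at the saddle point? The calculated geometry has C9-C4 at 2.08 Å at the transition state and C9-O8 at 2.13 Å. On the breaking contact: the forecast of 2.10 Å for C9-C4 came out 0.02 Å too long, which counts as a hit. On the forming contact: the forecast of 2.05 Å for C9-O8 came out 0.08 Å too short, which counts as a hit.

Lengths alone do not say how far a bond has changed, and a second measure is needed: by bond order is meant the Wiberg bond order in the IAO basis, by charge the IAO charge, at B3LYP-D3(BJ)/def2-SVP on the data set's geometries. How far has the carbon skeleton come? On the shift of the vinyl carbon: C1-C4 stands at 71% of its change in bond order at the transition state, and C9-C4 stands at 70% of its change in bond order. C1-C4 and C9-C4 are about equally far along at the transition state. And the capture by methanol? Here C9-O8 stands at 29% of its change in bond order at the transition state, and at the transition state, C9-O8 is less advanced than C9-C4. What of the hydrogen? The geometry shows O8-H8 at 1.00 Å at the transition state and O5-H8 at 1.77 Å. In bond order, O8-H8 stands at 17% of its change in bond order, and O5-H8 stands at 16% of its change in bond order. How evenly do the five bonds share the change? The calculation gives a synchronicity of 0.63 at the transition state. Over the whole set, the several forming and breaking bonds have made 40% of their change in bond order on average at the transition state.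

The answer: a barrier of 74.2 kcal/mol in electronic energy at B3LYP-D3/TZVP in the gas phase (above the separate reactants, each as the data set optimised it on its own); a central transition state.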